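In `C[C@H]1[CH2:3][C@H:7]1[CH2:6][CH:2]=[O:5]>>CC1[CH:3]=[CH:7]1.[OH:5][CH:2]=[CH2:6]` one bond has to be made, O5-H3, and two have to be broken, C3-H3 and C7-C6. What changes in this step is this: a hydrogen-oxygen bond forms, a carbon-carbon bond breaks, a carbon-hydrogen bond breaks, two carbon-carbon single bonds become double bonds and a carbon-oxygen double bond becomes a single bond; the class of this step holds steps that start from one molecule, taken from two public data sets and computed anew, that share one pattern of such changes with it. Of a structure only the changing bonds, and which of them have an atom in common, decide on membership; 10 non-hydrogen atoms is the largest member's size. The reactant `C[C@H]1[CH2:3][C@H:7]1[CH2:6][CH:2]=[O:5]` is an aldehyde carrying a cyclopropane ring on its side chain. The three-membered ring consists of C3, C7 and one unlabelled carbon, which bears a methyl group and one hydrogen. C3 is the methylene carbon of the ring, and H3 is one of its two hydrogens. C7 bears one hydrogen and the side chain. That chain runs from C7 through the methylene carbon C6 to the aldehyde carbon C2, which bears one hydrogen and the doubly bonded oxygen O5. In the reactant O5 bears no hydrogen, and the path through the bonds from H3 to O5 passes over C3, C7, C6 and C2. At the saddle point the reacting atoms form a ring of six atoms. The products are `CC1[CH:3]=[CH:7]1`, a methylcyclopropene in which C3-C7 is a double bond and each of these two carbons bears one hydrogen, and `[CH2:6]=[CH:2][OH:5]`, an enol in which C6-C2 is a double bond and C2-O5 is a single bond to a hydroxyl oxygen that now bears H3. The geometries come from B3LYP-D3(BJ)/def2-SVP; the barriers, electronic energies in the gas phase, count from the minimum at the reactant end of the path. This step's barrier is 73.0 kcal/mol at B3LYP/def2-SVP and 71.8 kcal/mol at B3LYP-D3(BJ)/def2-SVP: it moves by -1.2 kcal/mol. The 32 steps of its class computed alike show -0.8 kcal/mol in the median for that change, eight of ten between -1.2 kcal/mol and -0.2 kcal/mol: this step lies at the lower edge of that span. For a next step computed alike expect the barrier at B3LYP-D3(BJ)/def2-SVP within 0.6 kcal/mol of its barrier at B3LYP/def2-SVP plus the class's median: the sum lay that near in eight of ten or more of the steps counted. Left as it stands, this step's 73.0 kcal/mol at B3LYP/def2-SVP lies 1.2 kcal/mol from its barrier at B3LYP-D3(BJ)/def2-SVP; the sum with the median, 72.2 kcal/mol, is 0.4 kcal/mol off, within the allowance. This step belongs to the 32 steps counted.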